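Which bonds change when this cyclohexadiene meets acetylene, and what barrier does the step have?

Start with the groups that the drawing places around the reacting atoms: `C[C:13]1=[CH:4][CH2:10][CH2:5][CH:12]=[C:11]1C=O.[CH:8]#[CH:6]>>C[c:13]1[cH:4][cH:10][cH:5][cH:12][c:11]1C=O.[CH2:8]=[CH2:6]`. The step drawn here, read from left to right, is a transfer of two hydrogens from a cyclohexadiene to an alkyne, drawn as one step. The six-membered ring of `C[C:13]1=[CH:4][CH2:10][CH2:5][CH:12]=[C:11]1C=O` carries a methyl group on C13 and a formyl group on C11. The reacting ring atoms are C10 and C5, two neighbouring methylene carbons, each bearing two hydrogens. C10 is bonded to C4, which is double-bonded to C13, and C5 is bonded to C12, which is double-bonded to C11. Both substituted ring carbons therefore stand one atom away from a reacting carbon. The partner, `[CH:8]#[CH:6]`, is acetylene: C8 and C6 are joined by a triple bond, and each bears one hydrogen. H10 passes from C10 to C8 and H5 from C5 to C6, breaking H10-C10 and C5-H5 and forming H10-C8 and H5-C6. New in `C[c:13]1[cH:4][cH:10][cH:5][cH:12][c:11]1C=O` is the benzene ring, in which C10 and C5 each bear one hydrogen; new in `[CH2:8]=[CH2:6]` are C8 and C6 with two hydrogens each, joined by a double bond.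

Geometries from B3LYP-D3(BJ)/def2-SVP; on them electronic energies in the gas phase, barriers from the separated molecules. Between B3LYP/def2-SVP and B3LYP-D3(BJ)/def2-SVP this step's barrier moves by -4.2 kcal/mol: from 28.5 kcal/mol to 24.3 kcal/mol. In its class 46 steps are computed alike, median move -5.3 kcal/mol; eight of ten of those steps lie between -6.9 kcal/mol and -4.4 kcal/mol: this step lies over the upper end of that span. For a next step computed alike, put the B3LYP-D3(BJ)/def2-SVP barrier at the B3LYP/def2-SVP barrier plus the class's median, allowance 1.6 kcal/mol: among the steps counted the allowance covered eight of ten or more. The bare distance between this step's two barriers is 4.2 kcal/mol; the sum with the median, 23.2 kcal/mol, is 1.1 kcal/mol off, within the allowance; the allowance is the longer of the span's two sides from the median, so a step beyond the end nearer the median can still lie within the allowance. None of the 46 steps counted is this step. This step's barrier is better taken from ωB97M-V/def2-TZVP, which on the same geometries gives 35.1 kcal/mol.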